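`O=c1o[cH:9][cH:7][c:6](C(F)(F)F)[cH:1]1.[CH:2]#[CH:4]`

As drawn, the two ring carbons at issue have different neighbours. C1 stands next to the carbonyl carbon and next to C6, which bears the trifluoromethyl group. C9 is bonded to the ring oxygen and to C7. The other partner, acetylene, carries only hydrogen on C2 and C4. The reaction as drawn is `O=c1o[cH:9][cH:7][c:6](C(F)(F)F)[cH:1]1.[CH:2]#[CH:4]>>O=C1O[C@@H:9]2[CH:7]=[C:6](C(F)(F)F)[C@H:1]1[CH:2]=[CH:4]2`. The step drawn here, read from left to right, is a Diels-Alder reaction of a 2-pyrone with an alkyne. Two bonds form, C1-C2 and C9-C4, and C6-C7 rises to a double bond. The ring oxygen and the carbonyl carbon become a bridge in the bicyclic product.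

From these structures one would expect several features to push the barrier upward. The forecaster reasoned that the ring would surrender its partial delocalization as C1 and C9 pyramidalized. It reasoned that acetylene would be a poor partner, with no substituent to polarize its pi system. Bending its two linear carbons should cost energy as well. The forecaster argued that the trifluoromethyl group would draw electron density from the diene and that the ester group would lower its donating ability. A cyclic diene locked in the reactive conformation should ease that cost somewhat. For the overall step, the forecaster reasoned that two new sigma bonds would outweigh the lost acetylene pi bond and the lost delocalization of the ring. It expected the bicyclic product to temper that release of energy.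

What follows is electronic energy at ωB97M-V/def2-TZVP on geometries from B3LYP-D3(BJ)/def2-SVP in the gas phase wherever nothing else is named, with each barrier counted from the separated molecules. The calculation arrives at a barrier in electronic energy above the separated molecules at ωB97M-V/def2-TZVP//B3LYP-D3(BJ)/def2-SVP in the gas phase that comes to 21.8 kcal/mol. The blind forecast of 28.0 kcal/mol for the barrier in electronic energy above the separated molecules at ωB97M-V/def2-TZVP//B3LYP-D3(BJ)/def2-SVP in the gas phase lies 6.2 kcal/mol over the calculated value.

The kind of energy comes next. With zero-point energy in the count, the step has a barrier in electronic energy with zero-point energy above the separated molecules at ωB97M-V/def2-TZVP//B3LYP-D3(BJ)/def2-SVP in the gas phase that comes to 22.8 kcal/mol. In enthalpy the step shows a barrier in enthalpy above the separated molecules at ωB97M-V/def2-TZVP//B3LYP-D3(BJ)/def2-SVP in the gas phase that comes to 21.8 kcal/mol. Turning to free energy, the calculation has a barrier in free energy (harmonic, 1 atm) above the separated molecules at ωB97M-V/def2-TZVP//B3LYP-D3(BJ)/def2-SVP in the gas phase that comes to 32.9 kcal/mol. The low modes after Grimme give a barrier in free energy (low modes after Grimme, 1 atm) above the separated molecules at ωB97M-V/def2-TZVP//B3LYP-D3(BJ)/def2-SVP in the gas phase that comes to 33.3 kcal/mol. The standard state of a free energy is the reference pressure or concentration at which each species is taken, and for a dissolved species it is a fixed molar concentration. Under the molar standard state the step carries a barrier in free energy (harmonic, 1 M) above the separated molecules at ωB97M-V/def2-TZVP//B3LYP-D3(BJ)/def2-SVP in the gas phase that comes to 31.0 kcal/mol. With low modes after Grimme, the same state gives a barrier in free energy (low modes after Grimme, 1 M) above the separated molecules at ωB97M-V/def2-TZVP//B3LYP-D3(BJ)/def2-SVP in the gas phase that comes to 31.4 kcal/mol.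

All of these barriers begin at the separated molecules. The two partners also form a complex at the reactant end of the path, and that complex offers a second starting point. Counted from that complex, the step faces a barrier in electronic energy above the complex of the two partners at ωB97M-V/def2-TZVP//B3LYP-D3(BJ)/def2-SVP in the gas phase that comes to 25.4 kcal/mol. In free energy under the molar standard state, the same zero carries a barrier in free energy (harmonic, 1 M) above the complex of the two partners at ωB97M-V/def2-TZVP//B3LYP-D3(BJ)/def2-SVP in the gas phase that comes to 28.6 kcal/mol.

Now to where the step leads. The two sides show a reaction energy in electronic energy between the separate, relaxed molecules of the two sides at ωB97M-V/def2-TZVP//B3LYP-D3(BJ)/def2-SVP in the gas phase that comes to -41.7 kcal/mol. The blind forecast of -24.0 kcal/mol for the reaction energy in electronic energy between the separate, relaxed molecules of the two sides at ωB97M-V/def2-TZVP//B3LYP-D3(BJ)/def2-SVP in the gas phase lies 17.7 kcal/mol over the calculated value. The path has a reaction energy in electronic energy between the minima at the two ends of the path at ωB97M-V/def2-TZVP//B3LYP-D3(BJ)/def2-SVP in the gas phase that comes to -38.0 kcal/mol.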